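In `Fc1cccc(/[CH:9]=[CH:7]/[CH2:4][O:2][C:6](C(Cl)(Cl)Cl)=[NH:8])c1>>Fc1cccc([C@@H:9]([NH:8][C:6](C(Cl)(Cl)Cl)=[O:2])[CH:7]=[CH2:4])c1`, C6 carries a trichloromethyl group, C9 carries a phenyl ring with fluorine meta to the chain, and C4 is a methylene carbon bonded to O2 and C7. The step drawn here, read from left to right, is a [3,3]-sigmatropic rearrangement of an allylic imidate to an amide (the Overman type).

What is the molecule on the left? `[NH:8]=[C:6]([O:2][CH2:4]/[CH:7]=[CH:9]/c1cccc(F)c1)C(Cl)(Cl)Cl` is an allylic imidate. Its C6 is bonded to O2 and, by a double bond, to N8, which bears one hydrogen. O2 links C6 to C4. C7 and C9 share a double bond, drawn as the E isomer, and each of these two carbons bears one hydrogen.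

What is the molecule on the right? `[CH2:4]=[CH:7][C@H:9]([NH:8][C:6](=[O:2])C(Cl)(Cl)Cl)c1cccc(F)c1` is an amide. Here O2 is the carbonyl oxygen on C6, and N8 is the amide nitrogen, with one hydrogen, linking C6 to C9. C9 bears the fluorinated ring, one hydrogen and C7. C7 and C4 share a double bond, and C4 is the terminal methylene of that vinyl group. C9 is a stereocentre, drawn as a single enantiomer.

Which bonds are new, and which are gone? N8-C9 forms, and O2-C4 breaks. C6-O2 rises to a double bond, while N8-C6 drops to a single bond. In the carbon chain, C4-C7 rises to a double bond, and C7-C9 drops to a single bond.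

The comparison is of electronic energies in the gas phase; both levels are run on one set of geometries, from B3LYP-D3(BJ)/def2-SVP; each reaction energy is taken between the reactant and the product, each at its lowest located minimum. From B3LYP-D3(BJ)/def2-SVP to ωB97M-V/def2-TZVP this step's reaction energy goes from -15.8 kcal/mol to -14.7 kcal/mol: a shift of +1.1 kcal/mol. In this class, with 279 steps counted, the median shift is +2.6 kcal/mol and eight of ten fall between +0.6 kcal/mol and +4.7 kcal/mol; this step, one of those counted, lies inside that span. As to a further step of the class, add 2.6 kcal/mol to the value at B3LYP-D3(BJ)/def2-SVP, and the result estimates that step's reaction energy at ωB97M-V/def2-TZVP, usually to within 2.1 kcal/mol (how far that span reaches from its median); such a margin covers the move from one level to the other and says nothing of the error left at the second. On this step: -15.8 kcal/mol plus 2.6 kcal/mol gives -13.2 kcal/mol; the calculation at ωB97M-V/def2-TZVP has -14.7 kcal/mol, a gap of 1.5 kcal/mol, inside the margin.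

How often such an estimate holds was counted on some computed cases of the class; for further cases it may hold less often.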